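Notes on the diazomethane pair, start with the drawings. The dipole is `[CH2:2]=[N+:7]=[N-:1]`: C2 is its carbon end, N7 carries the formal plus and N1 the formal minus. The first alkyne is `Cc1ccc(C[C:3]#[CH:5])cc1`. C5 is the terminal carbon and bears a hydrogen. C3 bears a methylene, and the 4-methylphenyl ring hangs on that methylene. The second alkyne is `CCOC(=O)C[C:3]#[CH:5]`, with the same C3, C5 and methylene, and the ethoxycarbonyl group stands where the ring stood. Neither group touches a reacting atom directly: the varied group sits one atom away from C3, with the methylene in between.

The step as drawn, for the 4-methylphenyl member: `[CH2:2]=[N+:7]=[N-:1].Cc1ccc(C[C:3]#[CH:5])cc1>>Cc1ccc(C[C:3]2=[CH:5][N:1]=[N:7][CH2:2]2)cc1`. Two bonds form. C2-C3 joins the carbon end of the dipole to the substituted alkyne carbon, and N1-C5 joins the terminal nitrogen to the terminal carbon. C2-N7 drops to a single bond, and the C3-C5 triple bond ends as a double bond. The drawn product has a five-membered ring holding C3, C5, N1, N7 and C2.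

What to expect from that? The forecaster reasoned that the methylene would damp the influence of either group on the triple bond. The forecaster expected the ester to draw electron density from the alkyne and lower its empty orbital, which would suit the filled orbital of a nucleophilic dipole. The 4-methylphenyl side should be about neutral and leave its alkyne a touch less activated. That member might also form a slightly more stabilized complex, which would add a little to its barrier. The forecaster expected the ethoxycarbonyl member to have the lower barrier by a small gap.

Unless the sentence names something else, read every energy as electronic energy at ωB97M-V/def2-TZVP on geometries from B3LYP-D3(BJ)/def2-SVP in the gas phase and every barrier as measured from the complex of the two partners. The blind forecast that the ethoxycarbonyl member would have the lower barrier holds: the barrier in electronic energy above the complex of the two partners at ωB97M-V/def2-TZVP//B3LYP-D3(BJ)/def2-SVP in the gas phase for the ethoxycarbonyl member, 19.9 kcal/mol, is lower than that for the 4-methylphenyl member, 21.2 kcal/mol. On the size of the difference, the blind forecast of 1.5 kcal/mol for the gap by which the ethoxycarbonyl member would lie below the other, both barriers taken in electronic energy above the complex of the two partners at ωB97M-V/def2-TZVP//B3LYP-D3(BJ)/def2-SVP in the gas phase, came out 0.2 kcal/mol too large, which counts as a hit. Set as one step between the members, the barrier in electronic energy above the complex of the two partners at ωB97M-V/def2-TZVP//B3LYP-D3(BJ)/def2-SVP in the gas phase of the 4-methylphenyl member lies 1.3 kcal/mol above that of the ethoxycarbonyl member.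

Now the saddle points. In each member the reacting atoms form a ring of five atoms. The varied group stands nearest C3. The bond to look at next is C2-C3, and then N1-C5. The bond orders are of Wiberg's kind, in the IAO basis, at B3LYP-D3(BJ)/def2-SVP. For these two bonds, the two members are about the same in the C2-C3 distance, the N1-C5 distance, the share of its change in bond order that C2-C3 has made and the share of its change in bond order that N1-C5 has made, all at the transition state. As for the position on the path, the transition state is early in both members.

Then the far end of the path, the drawn ring: the reaction energy in electronic energy between the minima at the two ends of the path at ωB97M-V/def2-TZVP//B3LYP-D3(BJ)/def2-SVP in the gas phase for the 4-methylphenyl member, -52.5 kcal/mol, is higher than that for the ethoxycarbonyl member, -54.4 kcal/mol.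

Last check, the level that produced the geometries. The calculation there shows an 18.1 kcal/mol barrier in electronic energy above the complex of the two partners at B3LYP-D3(BJ)/def2-SVP in the gas phase for the ethoxycarbonyl member. Beside it stands an 18.8 kcal/mol barrier in electronic energy above the complex of the two partners at B3LYP-D3(BJ)/def2-SVP in the gas phase for the 4-methylphenyl member.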